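`C/[N:4]=[C:5](\C)[O:3][c:9]1ccccc1-c1ccco1`

Bonds to make and break, for my own reference: C9-N4 and C9-O3, read off `C/[N:4]=[C:5](\C)[O:3][c:9]1ccccc1-c1ccco1>>C[N:4]([C:5](C)=[O:3])[c:9]1ccccc1-c1ccco1`. The step drawn here, read from left to right, is a Chapman rearrangement.

The reactant, `C/[N:4]=[C:5](\C)[O:3][c:9]1ccccc1-c1ccco1`, is an aryl imidate. C5 carries three things: a methyl group, the oxygen O3, and a double bond to N4. N4 carries one methyl group, and as drawn that methyl stands on the same side of the C5-N4 double bond as the methyl group on C5. O3 links C5 to a benzene ring, attached at the ring carbon C9. One ring carbon next to C9 carries a furan ring, a five-membered ring joined through the carbon beside its own oxygen. The other four positions of the six-membered benzene ring carry hydrogen.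

So the reacting atoms are C9, O3, C5 and N4, and the step has a single pair of bond changes at C9: C9-O3 breaks and C9-N4 forms. C9 keeps its two neighbours in the benzene ring, and its third partner is what changes. In the same step, C5-N4 drops to a single bond and O3-C5 rises to a double bond.

The product, `C[C:5](=[O:3])[N:4](C)[c:9]1ccccc1-c1ccco1`, is a tertiary amide. What is new in it: N4 now bears three carbons, namely its methyl group, C5 and the ring carbon C9, and O3 is a carbonyl oxygen bound to C5 alone, with C5 still bearing its methyl group.

Counted from the reactant at its lowest located minimum: electronic energies, gas phase, geometries from B3LYP-D3(BJ)/def2-SVP throughout. This step's barrier is 39.8 kcal/mol at B3LYP-D3(BJ)/def2-SVP and 40.4 kcal/mol at ωB97M-V/def2-TZVP: it moves by +0.6 kcal/mol. For that change the class's median is +0.3 kcal/mol over 102 steps computed alike; eight of ten lie between -0.8 kcal/mol and +1.2 kcal/mol; this step lies inside that span. The class's median move, +0.3 kcal/mol, is small: what counts on a next step of this class computed alike is the allowance: the barrier at B3LYP-D3(BJ)/def2-SVP with the median added came within 1.1 kcal/mol of the barrier at ωB97M-V/def2-TZVP in eight of ten or more of these steps. Tried on this step: 40.1 kcal/mol expected, 40.4 kcal/mol found at ωB97M-V/def2-TZVP: off by 0.3 kcal/mol, inside the allowance.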